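The forecaster thought first of the four-membered ring on the left of the arrow and of what would become of it. The step, as drawn, runs `C[Si](C)(C)[C@H:6]1[C:1](=O)[CH:8]=[C:9]1C1OCCO1>>C[Si](C)(C)/[CH:6]=[C:9](/C1OCCO1)[CH:8]=[C:1]=O`. As drawn, from left to right, this step is an electrocyclic ring opening of a cyclobutenone to a vinylketene.

In the reactant the ring consists of C1, C6, C8 and C9. C1 carries the carbonyl oxygen, C6 bears the trimethylsilyl group and one hydrogen, and C9 bears the cyclic acetal and is joined to C8 by a double bond. Reading across the arrow, C1-C6 breaks, C1-C8 rises to a double bond, C9-C6 rises to a double bond and C8-C9 drops to a single bond. The oxygen stays on C1, which ends up in the ketene unit.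

The forecaster reasoned that the trimethylsilyl group on C6 would lower the barrier. It argued that such a group should stabilize a partly electron-deficient end developing at C6, but this premise is probably mistaken, since silicon usually stabilizes negative charge on the carbon that bears it, and the electron-poor end of the breaking bond is the carbonyl carbon. The forecaster judged that the acetal on C9 would have a slight influence on the barrier. The forecaster assumed that the ring opening to the ketene would be close to balanced in energy, so the transition state should lie roughly midway along the path. The breaking bond should be stretched beyond a normal single bond, and the two carbons would stay short of complete separation. The forecaster concluded with a figure for the barrier, a figure for C1-C6 at the transition state and a central position between reactant and product.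

The discussion of the calculation can start with the breaking bond. The optimised reactant has a C1-C6 distance of 1.57 Å at the reactant end of the path, and the saddle point has a C1-C6 distance of 2.14 Å at the transition state. The forecast of 2.12 Å for C1-C6 is 0.02 Å shorter than the calculated value and counts as a hit. The path has a single stage.

The height of that single climb comes next, and its convention needs stating. What follows is free energy (low modes after Grimme, 1 M) at ωB97M-V/def2-TZVP on geometries from B3LYP-D3(BJ)/def2-SVP in the gas phase wherever nothing else is named, with each barrier counted from the minimum at the reactant end of the path. Between the two ends the calculation finds a reaction energy in free energy (low modes after Grimme, 1 M) between the minima at the two ends of the path at ωB97M-V/def2-TZVP//B3LYP-D3(BJ)/def2-SVP in the gas phase that comes to -1.0 kcal/mol. Two continuum treatments of each of two media then give shifts. Going from the gas phase to a conductor-like polarizable continuum model of acetonitrile at B3LYP-D3(BJ)/def2-SVP, in electronic energy, raises the barrier, counted from the reactant at its lowest located minimum, by 1.4 kcal/mol, and going from the gas phase to the SMD (solvation model based on density) continuum model of acetonitrile at B3LYP-D3(BJ)/def2-SVP, in electronic energy, raises the barrier, counted from the reactant at its lowest located minimum, by 1.5 kcal/mol. Going from the gas phase to a conductor-like polarizable continuum model of toluene at B3LYP-D3(BJ)/def2-SVP, in electronic energy, moves the barrier, counted from the reactant at its lowest located minimum, by 0.7 kcal/mol, which counts as about the same, and going from the gas phase to the SMD (solvation model based on density) continuum model of toluene at B3LYP-D3(BJ)/def2-SVP, in electronic energy, moves the barrier, counted from the reactant at its lowest located minimum, by 0.9 kcal/mol, which counts as about the same. The barrier itself is available at five levels. On the geometries optimised at B3LYP-D3(BJ)/def2-SVP, the saddle point's and those of the minima on both sides, the barrier in free energy (low modes after Grimme, 1 M) above the minimum at the reactant end of the path in the gas phase comes to 20.6 kcal/mol at B3LYP-D3(BJ)/def2-SVP, 21.6 kcal/mol at B3LYP/6-31G(d), 22.6 kcal/mol at M06-2X/def2-TZVP, 25.3 kcal/mol at ωB97X-D/6-311+G(d,p) and 23.2 kcal/mol at ωB97M-V/def2-TZVP. The blind forecast of 25.0 kcal/mol for the barrier in free energy (low modes after Grimme, 1 M) above the minimum at the reactant end of the path at ωB97M-V/def2-TZVP//B3LYP-D3(BJ)/def2-SVP in the gas phase lies 1.8 kcal/mol over the calculated value and counts as a hit.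

What remains is the look of the transition state. The bond orders are of Wiberg's kind, in the IAO basis and the charges are IAO charges, at B3LYP-D3(BJ)/def2-SVP. The saddle point carries a C1-C6 bond order of 0.42 at the transition state, and C1-C6 has covered 58% of the way to its product bond order. Around the rest of the carbon framework the same structure has a C1-C8 bond order of 1.33, a C9-C6 bond order of 1.34 and a C8-C9 bond order of 1.39. The blind forecast that the transition state would be central holds: the saddle point is central.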